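The azide `COC(=O)[N:2]=[N+:9]=[N-:6]` and the alkene `COC[CH:7]=[C:8](C)C` are the starting structures of two rival paths, and the paths part at one question of connection: which end of the azide meets which end of the alkene. In the azide, a chain of three nitrogen atoms runs from N2, which carries the methoxycarbonyl group, through the central N9 to the terminal N6. In the alkene, the double bond joins C7, which carries one hydrogen and the methoxymethyl group, to C8, which carries the two methyl groups.

Two pairings are possible, and each path goes by the name of the nitrogen that receives the methyl-bearing carbon. On the path with the methyl-bearing carbon at terminal nitrogen, drawn as `COC(=O)[N:2]=[N+:9]=[N-:6].COC[CH:7]=[C:8](C)C>>COC[C@H:7]1[N:2](C(=O)OC)[N:9]=[N:6][C:8]1(C)C`, two bonds form, N2-C7 and N6-C8. On the path with the methyl-bearing carbon at substituted nitrogen, drawn as `COC(=O)[N:2]=[N+:9]=[N-:6].COC[CH:7]=[C:8](C)C>>COC[C@@H:7]1[N:6]=[N:9][N:2](C(=O)OC)[C:8]1(C)C`, two bonds form as well, N2-C8 and N6-C7. Each product is a ring of five atoms, made up of N2, N9, N6 and the two alkene carbons. In each product, N2-N9 drops to a single bond and C7-C8 drops to a single bond. The two products are isomers, and they differ in which carbon is bonded to N2.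

Three matters stay open at this stage. How far has each new bond come at the transition state? How high does each path stand above the shared starting structures? And what, at the level of individual atoms, distinguishes the two transition states? What follows rests on computed structures and energies alone.

In each optimised transition state the reacting atoms form a ring of five atoms. By bond order is meant the Wiberg bond order in the IAO basis, by charge the IAO charge, at B3LYP-D3(BJ)/def2-SVP. The bonds that close the ring are the place to begin. N2-C7 has covered 31% of the way to its product bond order at the transition state of the methyl-bearing carbon at terminal nitrogen path, and N6-C8 has covered 36% of the way to its product bond order. The same question goes to the other path, where N2 meets C8 and N6 meets C7. N2-C8 has covered 25% of the way to its product bond order at the transition state of the methyl-bearing carbon at substituted nitrogen path, and N6-C7 has covered 35% of the way to its product bond order. As to where the saddle point stands between the starting structures and the product, the transition state is early in both paths.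

The next question is the height of these two saddle points. Unless the sentence names something else, read every energy as electronic energy at ωB97M-V/def2-TZVP on geometries from B3LYP-D3(BJ)/def2-SVP in the gas phase and every barrier as measured from the separated molecules. Set side by side, the barrier in electronic energy above the separated molecules at ωB97M-V/def2-TZVP//B3LYP-D3(BJ)/def2-SVP in the gas phase on the methyl-bearing carbon at substituted nitrogen path, 19.1 kcal/mol, and that on the methyl-bearing carbon at terminal nitrogen path, 19.2 kcal/mol, are about the same. Expressed as a gap, the barrier in electronic energy above the separated molecules at ωB97M-V/def2-TZVP//B3LYP-D3(BJ)/def2-SVP in the gas phase of the methyl-bearing carbon at terminal nitrogen path and that of the methyl-bearing carbon at substituted nitrogen path lie 0.1 kcal/mol apart, which counts as about the same. On the choice between the two, the methyl-bearing carbon at substituted nitrogen path and the methyl-bearing carbon at terminal nitrogen path lie too close to name a winner.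

What distinguishes the two transition states atom by atom? N6 is the terminal nitrogen on each path, and the charge on N6 at the transition state of the methyl-bearing carbon at substituted nitrogen path, -0.12 e, and that at the transition state of the methyl-bearing carbon at terminal nitrogen path, -0.13 e, are about the same. For the nitrogen that carries the methoxycarbonyl group, the calculation has N2 with a charge of -0.22 e at the transition state of the methyl-bearing carbon at terminal nitrogen path and N2 with a charge of -0.24 e at the transition state of the methyl-bearing carbon at substituted nitrogen path. The alkene carbons complete the reacting ring. One path shows C7 with a charge of -0.09 e at the transition state of the methyl-bearing carbon at terminal nitrogen path beside C8 with a charge of 0.04 e, and the other shows C7 with a charge of -0.18 e at the transition state of the methyl-bearing carbon at substituted nitrogen path beside C8 with a charge of 0.12 e.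

The two isomeric rings remain to be compared. How do the two reactions end? The reaction energy in electronic energy between the separate, relaxed molecules of the two sides at ωB97M-V/def2-TZVP//B3LYP-D3(BJ)/def2-SVP in the gas phase on the methyl-bearing carbon at substituted nitrogen path, -33.4 kcal/mol, is higher than that on the methyl-bearing carbon at terminal nitrogen path, -35.3 kcal/mol. The account closes with a second pair of barriers, and in it the barrier in electronic energy above the separated molecules at B3LYP-D3(BJ)/def2-SVP in the gas phase on the methyl-bearing carbon at substituted nitrogen path, 11.2 kcal/mol, and that on the methyl-bearing carbon at terminal nitrogen path, 10.9 kcal/mol, are about the same.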